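Note to self, read off the drawing `O=[C:1](O)[O:8]N[C:9](=O)[NH2:7]>>O=[C:1](O)[NH2:7].O=[C:9]1N[O:8]1`: C1 is a carbonyl carbon that also carries a hydroxyl group and O8, and C9 is a carbonyl carbon that also carries the amino nitrogen N7 and a second nitrogen, the one with a single hydrogen. The steps of one class all share one pattern of changing bonds between the same elements; in this step a carbon-nitrogen bond forms, a carbon-oxygen bond forms, a carbon-nitrogen bond breaks and a carbon-oxygen bond breaks; the members are steps that start from one molecule, taken from two public data sets and computed anew. The class takes in which changing bonds share an atom and leaves out all else in a structure; in size the members go up to 9 non-hydrogen atoms.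

The reactant is one open chain: C1 is bonded to O8, O8 to that second nitrogen and that nitrogen to C9, and N7, with its two hydrogens, ends the chain beyond C9. Four bonds change in this one molecule: C1-O8 breaks, C9-N7 breaks, C1-N7 forms and C9-O8 forms. At the saddle point the reacting atoms C1, O8, C9 and N7 form a ring of four atoms. One molecule gives two. C1 now bears N7 in place of O8, which makes one product, `[NH2:7][C:1](=O)O`, carbamic acid, with an amino group on the hydroxycarbonyl carbon. C9 now bears O8 in place of N7, and the other product, `O=[C:9]1N[O:8]1`, is a three-membered ring of C9, O8 and the second nitrogen.

The two barriers told here count from the minimum at the reactant end of the path; in this class one molecule passes through the saddle point; all at B3LYP-D3(BJ)/def2-SVP in the gas phase, the geometries and harmonic frequencies too. To the electronic barrier is added the change in zero-point energy, the energy that a molecule's vibrations keep even at absolute zero. This step has an electronic barrier of 71.4 kcal/mol; with zero-point energy it stands at 69.7 kcal/mol: a correction of -1.7 kcal/mol. Over 104 counted steps of the class: a median correction of -4.0 kcal/mol, -4.6 kcal/mol to -2.8 kcal/mol for four in five; this step's correction lies over that range. The rule to carry over: electronic barrier less 4.0 kcal/mol gives the barrier with zero-point energy, within 1.2 kcal/mol for at least four in five counted steps. Tried on this step: 71.4 kcal/mol with 4.0 kcal/mol taken off comes to 67.4 kcal/mol; the calculation gives 69.7 kcal/mol: 2.3 kcal/mol off, outside the margin.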